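`FC(F)(F)C(F)(F)[C:2](/[CH:4]=[CH:9]/CCC[CH:8]=[CH2:7])=[CH2:3]`

Take the structures as drawn. C2 carries a pentafluoroethyl group, is double-bonded to the methylene end C3 and is singly bonded to C4. C4 is double-bonded to C9, a chain of three methylene groups runs from C9 to C8, and C8 is double-bonded to the terminal carbon C7. You are looking at this reaction: `FC(F)(F)C(F)(F)[C:2](/[CH:4]=[CH:9]/CCC[CH:8]=[CH2:7])=[CH2:3]>>FC(F)(F)C(F)(F)[C:2]1=[CH:4][C@@H:9]2CCC[C@@H:8]2[CH2:7][CH2:3]1`. As drawn, from left to right, this step is an intramolecular Diels-Alder reaction.

What changes? Two bonds form, C9-C8 and C3-C7. C4-C2 rises to a double bond, while C9-C4, C2-C3 and C8-C7 each drop to a single bond. You can count the rings in the product: C9, C8 and the chain make a five-membered ring, and C2, C4, C9, C8, C7 and C3 make a six-membered ring, with the pentafluoroethyl group still on C2.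

Where was the geometry found? The saddle point and the minima on both sides were optimised at B3LYP-D3(BJ)/def2-SVP, and at the saddle point the ring fusion is cis. Every other level is a single point on those geometries. So how high is the barrier at each level, and how far does the number differ from one level to the next? Energies are given in electronic energy at B3LYP-D3(BJ)/def2-SVP in the gas phase, unless something else is named, and a barrier is counted from the reactant at its lowest located minimum.

For the optimisation itself, you get a barrier in electronic energy above the reactant at its lowest located minimum at B3LYP-D3(BJ)/def2-SVP in the gas phase that comes to 16.7 kcal/mol. The first single point yields a barrier in electronic energy above the reactant at its lowest located minimum at B3LYP/6-31G(d)//B3LYP-D3(BJ)/def2-SVP in the gas phase that comes to 23.0 kcal/mol. The last single point comes out with a barrier in electronic energy above the reactant at its lowest located minimum at ωB97X-D/6-311+G(d,p)//B3LYP-D3(BJ)/def2-SVP in the gas phase that comes to 22.1 kcal/mol.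

And the reaction energy, with the two new bonds on the product side? The optimisation's own energies give a reaction energy of -39.5 kcal/mol in electronic energy between the separate, relaxed molecules of the two sides at B3LYP-D3(BJ)/def2-SVP in the gas phase. The first single point brings a reaction energy of -35.3 kcal/mol in electronic energy between the separate, relaxed molecules of the two sides at B3LYP/6-31G(d)//B3LYP-D3(BJ)/def2-SVP in the gas phase. The last one brings a reaction energy of -44.0 kcal/mol in electronic energy between the separate, relaxed molecules of the two sides at ωB97X-D/6-311+G(d,p)//B3LYP-D3(BJ)/def2-SVP in the gas phase.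

Now back to the barrier: how far does each single point stand from the optimisation's own value? Going from B3LYP-D3(BJ)/def2-SVP to B3LYP/6-31G(d)//B3LYP-D3(BJ)/def2-SVP, in electronic energy in the gas phase, raises the barrier, counted from the reactant at its lowest located minimum, by 6.3 kcal/mol. As for the last one, going from B3LYP-D3(BJ)/def2-SVP to ωB97X-D/6-311+G(d,p)//B3LYP-D3(BJ)/def2-SVP, in electronic energy in the gas phase, raises the barrier, counted from the reactant at its lowest located minimum, by 5.4 kcal/mol.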